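In the nitrone `CC(C)(C)/[CH:1]=[N+:2](/C)[O-:3]` a tert-butyl group sits on C1 and a methyl group on N2, and O3 is the other end of the three-atom unit. The alkene `C[CH:7]=[CH2:8]` has a methyl group on C7, and C8 is a methylene end. The formyl member has `O=C[CH:7]=[CH2:8]` in its place, with a formyl group on C7. Two bonds form, C1-C8 and O3-C7, as drawn in `CC(C)(C)/[CH:1]=[N+:2](/C)[O-:3].C[CH:7]=[CH2:8]>>CC(C)(C)[C@H:1]1[N:2](C)[O:3][C@@H:7](C)[CH2:8]1`, and the product has a five-membered ring. The one change sits on C7, an atom that gains a bond.

What would this change do to the barrier? The forecaster reasoned that the formyl group would pull electron density out of the double bond and lower its acceptor orbital. It expected that acceptor to strengthen the dominant orbital interaction with the nitrone. The methyl group on C7 should only weakly donate, and it should do nothing to help the nitrone as a nucleophile. The forecaster concluded that the formyl member would have the lower barrier, and it guessed how wide the gap would be. What follows is electronic energy at ωB97M-V/def2-TZVP on geometries from B3LYP-D3(BJ)/def2-SVP in the gas phase, with each barrier counted from the separated molecules, wherever nothing else is named. The blind forecast that the formyl member would have the lower barrier holds: the barrier in electronic energy above the separated molecules at ωB97M-V/def2-TZVP//B3LYP-D3(BJ)/def2-SVP in the gas phase for the methyl member, 17.1 kcal/mol, is higher than that for the formyl member, 14.5 kcal/mol. As to the size of the gap, the blind forecast of 4.0 kcal/mol for the gap by which the formyl member would lie below the other, both barriers taken in electronic energy above the separated molecules at ωB97M-V/def2-TZVP//B3LYP-D3(BJ)/def2-SVP in the gas phase, came out 1.4 kcal/mol too large, which counts as a hit. Set side by side in the calculation, the barrier in electronic energy above the separated molecules at ωB97M-V/def2-TZVP//B3LYP-D3(BJ)/def2-SVP in the gas phase of the formyl member lies 2.6 kcal/mol below that of the methyl member. Beside that gap stands a second comparison of the same two members: the barrier in electronic energy above the separated molecules at B3LYP-D3(BJ)/def2-SVP in the gas phase for the formyl member, 7.0 kcal/mol, is lower than that for the methyl member, 12.0 kcal/mol.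

How far has each new bond come at the transition state? The charges are IAO charges and the bond orders are of Wiberg's kind, in the IAO basis, at B3LYP-D3(BJ)/def2-SVP. Each transition state in the calculation is exo, with a ring of five reacting atoms, and in the formyl member the carbonyl group on C7 is s-cis. The formyl group stands on C7. The bond to ask about next is O3-C7, the new bond at that carbon. Here the share of its change in bond order that O3-C7 has made at the transition state of the formyl member, 26%, is smaller than that at the transition state of the methyl member, 33%. The other new bond joins C8 to C1, and the share of its change in bond order that C1-C8 has made at the transition state of the formyl member, 45%, is larger than that at the transition state of the methyl member, 38%. Within the formyl member, at the transition state of the formyl member, O3-C7 is less advanced than C1-C8. Along the path, the transition state is early in both members.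

Where does each member end? The products are `C[C@H]1C[C@@H](C(C)(C)C)N(C)O1` and `CN1O[C@H](C=O)C[C@@H]1C(C)(C)C`. For this pair, the reaction energy in electronic energy between the separate, relaxed molecules of the two sides at ωB97M-V/def2-TZVP//B3LYP-D3(BJ)/def2-SVP in the gas phase for the methyl member, -35.1 kcal/mol, is lower than that for the formyl member, -30.9 kcal/mol.

What do the reacting atoms carry at the transition state? For the nitrone carbon, the charge on C1 at the transition state of the methyl member, -0.03 e, and that at the transition state of the formyl member, -0.03 e, are about the same. On the alkene, the charge on C7 at the transition state of the formyl member, -0.17 e, is more negative than that at the transition state of the methyl member, -0.06 e, and at its methylene end the charge on C8 at the transition state of the formyl member, -0.28 e, is more positive than that at the transition state of the methyl member, -0.33 e. At the nitrone oxygen, the charge on O3 at the transition state of the formyl member, -0.41 e, is more positive than that at the transition state of the methyl member, -0.46 e.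

Does the charge on O3 at the transition state go along with the barrier here?

In this pair the lower barrier in electronic energy above the separated molecules at ωB97M-V/def2-TZVP//B3LYP-D3(BJ)/def2-SVP in the gas phase goes with the less negative charge on O3 at the transition state.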